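One group is all that differs between our two structures: the substituent on the three-membered ring. In one member it is 3-methoxyphenyl, a phenyl ring with a methoxy group at its third position; in the other it is tert-butyl, a carbon carrying three methyl groups. Let us write both out. The 3-methoxyphenyl member runs `COc1cccc(C2([S@@H+:1][SiH2-:5])CC2)c1>>COc1cccc(C2([S:1][SiH3:5])CC2)c1`, and the tert-butyl member runs `CC(C)(C)C1([S@@H+:1][SiH2-:5])CC1>>CC(C)(C)C1([S:1][SiH3:5])CC1`.

Now we read the drawings. In each reactant, S1 carries H1 and a positive formal charge, and its neighbour Si5 carries a negative formal charge. In each product, the former H1 sits on Si5 and both formal charges are gone. Si5-H1 forms and S1-H1 breaks, while S1 and Si5 stay bonded to each other.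

Where is our group in all this? It stands on the ring carbon that holds S1. That ring carbon is next to a reacting atom, and the group is one atom out from there. Three things are open to us. How high is the barrier in each member? How does H1 divide its passage between S1 and Si5? Where does the step end?

The setting, unless another is named: electronic energy, ωB97M-V/def2-TZVP//B3LYP-D3(BJ)/def2-SVP, the gas phase, with a barrier measured from the reactant at its lowest located minimum. For the barrier, going from the tert-butyl member to the 3-methoxyphenyl member lowers the barrier in electronic energy above the reactant at its lowest located minimum at ωB97M-V/def2-TZVP//B3LYP-D3(BJ)/def2-SVP in the gas phase by 1.5 kcal/mol, from 21.8 kcal/mol to 20.3 kcal/mol.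

We turn to the transition states. Charges are IAO charges and bond orders are Wiberg bond orders in the IAO basis, at B3LYP-D3(BJ)/def2-SVP. S1 is the reacting atom bonded to the group's ring carbon. The bond to ask about next is S1-H1, and then Si5-H1, the new bond. How far has each come at the saddle point, and what charge do Si5, S1 and H1 carry there? Setting the two members side by side, the two members are about the same in the share of its change in bond order that Si5-H1 has made, the share of its change in bond order that S1-H1 has made, the charge on Si5, the charge on S1 and the charge on H1, all at the transition state.

Within each member, we now weigh the two bonds against each other. Si5-H1 and S1-H1 are about equally far along at the transition state of the 3-methoxyphenyl member, and at the transition state of the tert-butyl member, Si5-H1 and S1-H1 are about equally far along. For the place on the path, the transition state is central in both members.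

We follow the step to its end, the neutral product `COc1cccc(C2(S[SiH3])CC2)c1` and its tert-butyl partner `CC(C)(C)C1(S[SiH3])CC1`. At that end of the path, the reaction energy in electronic energy between the reactant and the product, each at its lowest located minimum at ωB97M-V/def2-TZVP//B3LYP-D3(BJ)/def2-SVP in the gas phase for the tert-butyl member, -43.4 kcal/mol, is higher than that for the 3-methoxyphenyl member, -45.0 kcal/mol.

We come back to the barriers once more: the barrier in electronic energy above the reactant at its lowest located minimum at B3LYP-D3(BJ)/def2-SVP in the gas phase for the tert-butyl member, 17.5 kcal/mol, and that for the 3-methoxyphenyl member, 16.6 kcal/mol, are about the same.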